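`N#Cc1ccc([C@@H:4]([O:9][CH:7]=[CH2:8])[CH:2]=[CH2:5])cc1`

Reading the drawing: a para-cyanophenyl ring sits on C4, and C4 also holds one hydrogen, the ether oxygen O9 and the vinyl carbon C2. On the other side of O9 is a vinyl group, with C7 bound to oxygen and doubly bonded to C8. C2 is doubly bonded to C5, a terminal methylene end. So the substrate is an allyl vinyl ether with the aryl ring on the carbon bearing oxygen, and this is its Claisen rearrangement. The whole reaction as drawn: `N#Cc1ccc([C@@H:4]([O:9][CH:7]=[CH2:8])[CH:2]=[CH2:5])cc1>>N#Cc1ccc(/[CH:4]=[CH:2]/[CH2:5][CH2:8][CH:7]=[O:9])cc1`.

Walk along the chain: C8, C7, O9, C4, C2, C5. Its two ends, C8 and C5, are both terminal alkene carbons in the reactant. Now the product. There C5 and C8 are neighbours, two methylene carbons in a row, so C8-C5 forms. O9 sits on C7 alone, so O9-C4 breaks. C7 and O9 are the aldehyde group, so C7-O9 rises to a double bond. C4 and C2 are the trans alkene, with the aryl ring still on C4, so C4-C2 rises to a double bond. That leaves C8-C7, which drops to a single bond, and C2-C5, which drops to a single bond. One bond forms, one breaks, and four change order, all in the same step. Neither the aryl ring nor the cyano group has a bond that changes. C4 is drawn as a stereocentre in the reactant; in the product it is an alkene carbon and that centre is gone. The transition state has the reacting atoms in a ring of six atoms, a chair. How high is the barrier to this chair?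

No structure was relaxed in a solvent: each number there rests on single points at the gas-phase geometries and is set against the gas phase; energies are electronic, at B3LYP-D3(BJ)/def2-SVP, the barrier counted from the minimum at the reactant end of the path; 0.5 kcal/mol or less counts as about the same. In the calculation, the step carries a barrier of 22.8 kcal/mol in the gas phase. The cyano group stands on the ring carbon para to C4, outside the chain of reacting atoms. The conductor-like model lowers the barrier by 1.6 kcal/mol in acetonitrile and lowers it by 0.9 kcal/mol in toluene. C7 ends as the aldehyde carbon, with C8 as its methylene neighbour. SMD lowers the barrier by 1.7 kcal/mol in acetonitrile and lowers it by 1.1 kcal/mol in toluene. C5 ends bound to C2 on one side and C8 on the other. For each solvent the two continuum models, the conductor-like one and SMD, give barriers within 0.5 kcal/mol of each other. By charge is meant the IAO charge. The labelled atoms are, as drawn, the vinyl carbons C7 and C8, the ether oxygen O9, the aryl-bearing carbon C4 and the alkene carbons C2 and C5; at them C8-C5 forms, O9-C4 breaks, C7-O9 rises to a double bond, C4-C2 rises to a double bond, C8-C7 drops to a single bond and C2-C5 drops to a single bond. At the transition state the labelled atoms bear about as much charge, signs aside, as at the reactant end of the path. In every 100 steps computed alike whose labelled atoms bear about as much charge, signs aside, at the transition state, acetonitrile in the conductor-like model lowers the barrier in 51, raises it in 16 and leaves it about the same in 33: this step belongs to the 51 with the lower barrier; in SMD acetonitrile lowers this step's barrier.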